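At the reactant end of the path every bond still stands as drawn on the left of this scheme: `COC(=O)[c:7]1nc[cH:4][n:1][n:2]1.CC[C:9]#[CH:6]>>CC[c:9]1[c:7](C(=O)OC)nc[cH:4][cH:6]1.[N:1]#[N:2]`. The left side holds two molecules. `COC(=O)[c:7]1nc[cH:4][n:1][n:2]1` is a six-membered ring with three nitrogen atoms. N1 and N2 are neighbours in it, C7 stands next to N2 and carries the ester group, and C4, which bears a hydrogen, stands next to N1. The third ring nitrogen is bonded to C7 and to a ring carbon with a hydrogen. `[CH:6]#[C:9]CC` is a terminal alkyne: C9 carries the ethyl group and C6 carries the hydrogen.

Read from left to right, two bonds form, C7-C9 and C4-C6, and two ring bonds break, C7-N2 and N1-C4. N1 and N2 leave as dinitrogen, and a new six-membered ring with one nitrogen remains, with the ester group on C7 next to the ethyl group on C9. C9-C6 is drawn as a triple bond on the left and as a ring bond on the right, and N1-N2 as a ring bond on the left and as a triple bond on the right. The step drawn here, read from left to right, is a Diels-Alder reaction of a triazine or pyridazine with an alkyne in which dinitrogen leaves in the same kinetic step. From the saddle point the path followed at this level leads down to the aromatic ring and dinitrogen and passes the bicyclic adduct's geometry without stopping at a minimum.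

From here on, barriers are counted from the complex of the two partners; unless something else is named they are given in electronic energy, in the gas phase, at B3LYP-D3(BJ)/def2-SVP. As for the bonds, charges are IAO charges and bond orders are Wiberg bond orders in the IAO basis.

How high is the barrier of this step? The climb comes out as a barrier of 23.0 kcal/mol above the complex of the two partners, in electronic energy at B3LYP-D3(BJ)/def2-SVP in the gas phase. Beside it stands a barrier of 26.1 kcal/mol above the complex of the two partners, in electronic energy at ωB97M-V/def2-TZVP//B3LYP-D3(BJ)/def2-SVP in the gas phase.

Where does the transition state lie? On the path, 16% of the stretch of the path in which the bonds change lies before the transition state. As for the bond orders, the four forming and breaking bonds have made 20% of their change in bond order at the transition state, on average: by that measure (under 40% early, over 60% late) it is early; where it lies on the way, in per cent of the stretch, is another measure. The pairs to look at here are C7 with C9 and C4 with C6. The point at 16% of the stretch of the path in which the bonds change has an electronic energy at B3LYP-D3(BJ)/def2-SVP in the gas phase of 23.0 kcal/mol above the complex of the two partners, with 2.36 Å for C7-C9 (bond order 0.26), 2.04 Å for C4-C6 (0.41), 1.38 Å for C7-N2 (1.24), 1.39 Å for N1-C4 (1.23).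

Do the four bonds change together or one after the other? In the calculation, along the path C7-N2 lags behind C4-C6, and along the path C7-C9 changes before N1-C4. Along the path N1-C4 and C7-N2 change together. At the new bonds, C4-C6 has made half of its change by 26% of the stretch of the path in which the bonds change, and C7-C9 has made half of its change by 34% of that stretch. For the bonds to N1 and N2, C7-N2 has made half of its change by 68% of that stretch, and N1-C4 has made half of its change by 68% of that stretch. Of the course as a whole, the path runs in two stages through a single transition state, with no minimum between them.

Now C7-N2 and N1-C4 are the bonds to read, with C7-C9 and C4-C6 beside them. The point at 99% of the stretch of the path in which the bonds change has an electronic energy at B3LYP-D3(BJ)/def2-SVP in the gas phase of 64.3 kcal/mol below the complex of the two partners, with 1.42 Å for C7-C9 (bond order 1.28), 1.41 Å for C4-C6 (1.37), 2.26 Å for C7-N2 (0.10), 2.32 Å for N1-C4 (0.09). From the point at 99% of that stretch the energy has 31.3 kcal/mol yet to fall to the minimum at the product end of the path. The calculation gives a -95.6 kcal/mol reaction energy between the minima at the two ends of the path, in electronic energy at B3LYP-D3(BJ)/def2-SVP in the gas phase.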